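Starting from `CO[C:1](=O)[C@@:7]1(C)[CH:4]=[CH:8][C:9](c2ccccn2)=[CH:2]1`, which neighbour of C7 ends up holding the ester carbon C1?

Reading the structure: the molecule is a five-membered carbon ring with two ring double bonds. C7 is the saturated ring carbon. It carries a methyl group and the ester group, bonded through C1. Its ring neighbours are C2 and C4. One ring double bond joins C4 to C8, the other joins C9 to C2. A pyridine ring is attached to C9, and that ring is "the group" in the path names. C2 is bonded to C9. C4 is two bonds from C9, through C8, and it is the remote carbon.

Both paths are one kind of move: C1 goes from C7 to a ring neighbour, and the two ring double bonds move round. The fork lies in the atom that takes C1.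

The shift towards the group is drawn as `CO[C:1](=O)[C@@:7]1(C)[CH:4]=[CH:8][C:9](c2ccccn2)=[CH:2]1>>CO[C:1](=O)[C@H:2]1[C:7](C)=[CH:4][CH:8]=[C:9]1c1ccccn1`. Here C1-C2 forms and C1-C7 breaks. A convention for these notes, ahead of the ring bonds: charges are IAO charges and bond orders are Wiberg bond orders in the IAO basis, at B3LYP-D3(BJ)/def2-SVP. In the ring, C7-C4 rises to a double bond, C9-C8 rises to a double bond, C2-C9 drops to a single bond and C8-C4 drops to a single bond. The new diene runs C7, C4, C8, C9, with the group on its end carbon. C2 is now the saturated ring carbon, holding its hydrogen and the ester group, and it is bonded to the carbon that bears the group.

The shift to the remote carbon is drawn as `CO[C:1](=O)[C@@:7]1(C)[CH:4]=[CH:8][C:9](c2ccccn2)=[CH:2]1>>CO[C:1](=O)[C@@H:4]1[C:7](C)=[CH:2][C:9](c2ccccn2)=[CH:8]1`. Here C1-C4 forms and C1-C7 breaks. In the ring, C7-C2 rises to a double bond, C8-C9 rises to a double bond, C4-C8 drops to a single bond and C9-C2 drops to a single bond. The new diene runs C7, C2, C9, C8, with the group on an inner carbon. C4 is now the saturated ring carbon, holding its hydrogen and the ester group.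

What I want from the calculation: how high is each barrier from the shared reactant, what is each reaction energy, and what separates the two transition states?

At the saddle points themselves, the transition state is central in both paths.

Now the heights. For the energy scale, energies are given in electronic energy at ωB97M-V/def2-TZVP//B3LYP-D3(BJ)/def2-SVP in the gas phase, unless something else is named, and a barrier is counted from the reactant at its lowest located minimum. Taking the paths in the order I drew them, going from the shift towards the group path to the shift to the remote carbon path raises the barrier in electronic energy above the reactant at its lowest located minimum at ωB97M-V/def2-TZVP//B3LYP-D3(BJ)/def2-SVP in the gas phase by 2.2 kcal/mol, from 29.4 kcal/mol to 31.6 kcal/mol. In the calculation, the shift towards the group path is favoured over the shift to the remote carbon path, of the paths computed.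

What separates the two saddle points? Start with the moving carbon and the bonds around it. The two paths are about the same in the mean share of their change in bond order that the two forming and breaking bonds have made, the charge on C1, the charge on C7 and the synchronicity, all at the transition state. The atoms that differ are the receiving carbons, and they carry -0.13 e on C2 at the transition state of the shift towards the group path and -0.15 e on C4 at the transition state of the shift to the remote carbon path.

Next the products, one with the group on a diene end carbon and one with the group on an inner diene carbon. The reaction energy in electronic energy between the separate, relaxed molecules of the two sides at ωB97M-V/def2-TZVP//B3LYP-D3(BJ)/def2-SVP in the gas phase on the shift towards the group path, -5.4 kcal/mol, is lower than that on the shift to the remote carbon path, -2.9 kcal/mol.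

Finally, the same pair of barriers from the calculation used for the geometries: the barrier in electronic energy above the reactant at its lowest located minimum at B3LYP-D3(BJ)/def2-SVP in the gas phase on the shift towards the group path, 26.5 kcal/mol, is lower than that on the shift to the remote carbon path, 28.9 kcal/mol.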